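`COC[C:2]([O:8][CH2:9][CH:7]=[CH2:6])=[S:1]`

How far along its path does the saddle point of this step lie, how does that go with the reaction energy, and does this step go with its class?

The ring of atoms in which the bonds change is made of S1, C2, O8, C9, C7 and C6, six reacting atoms that stand as a ring at the saddle point, in the shape of a boat, in the reaction `COC[C:2]([O:8][CH2:9][CH:7]=[CH2:6])=[S:1]>>COC[C:2](=[O:8])[S:1][CH2:6][CH:7]=[CH2:9]`. Without labels, the reactant is `C=CCOC(=S)COC` and the product is `C=CCSC(=O)COC`. As drawn, from left to right, this step is a concerted [3,3] rearrangement of an O-allylic thiono compound to the S-allylic thiolo compound.

Read the reactant outward from C2. C2 is the thiocarbonyl carbon: it carries S1 by a double bond, O8 by a single bond, and a methoxymethyl group through that group's methylene carbon. O8 links C2 to an allyl chain. In that chain C9 is the methylene carbon bonded to O8, C7 is the methine carbon, and C6 is the terminal methylene carbon, drawn with a double bond to C7. In the reactant S1 is bonded to C2 alone.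

Now read the product the same way. C2 carries O8 by a double bond, S1 by a single bond, and the same methoxymethyl group. S1 now carries the allyl chain through C6, and C7 is drawn with a double bond to C9, which has become the terminal methylene carbon. The chain is thus attached by its other end, and to the other heteroatom.

The bond changes can be read off these two drawings. S1-C6 forms, a new bond between sulfur and a carbon of the chain. O8-C9 breaks, and the chain leaves oxygen. Around the ring the drawn orders shift as well: C2-O8 rises to a double bond and S1-C2 drops to a single bond, while C9-C7 rises to a double bond and C7-C6 drops to a single bond.

As for what sits at the reacting atoms, the carbons of the chain bear hydrogens alone: two on C9, one on C7 and two on C6. The one group beyond the ring atoms is the methoxymethyl group on C2, whose methoxy oxygen is bonded to the methylene carbon next to C2. Both molecules are neutral as drawn.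

Energies are electronic, at B3LYP-D3(BJ)/def2-SVP in the gas phase, counted from the minimum at the reactant end of the path; how far a bond has come means the share made of its change in Wiberg bond order between the path's two ends. 26.9 kcal/mol up to the saddle point, -11.9 kcal/mol from end to end of the path. At the saddle point S1-C6 measures 2.57 Å (bond order 0.32) and O8-C9 measures 1.90 Å (bond order 0.43). At the saddle point the two forming and breaking bonds have come 42% of their way on the mean; its class, 205 steps computed alike, has a median of 42%, with eight of ten from 40% to 44%: this step lies inside that span. Halved at the median of their reaction energies, -11.7 kcal/mol, these steps show a median of 41% at the saddle points of the more downhill half and of 43% in the other half: 2 points apart, the more downhill half the less far along, but step by step the tie is weak (a correlation of +0.47 between reaction energy and progress; under +0.50): in this class the two halves do not part clearly; this step is of the more downhill half. Three classes, computed alike and ordered by their median reaction energies, each with that median and, behind it, the median of how far the bonds have come at its saddle points: a 1,3-dipolar cycloaddition of a nitrile ylide to an imine, 35 steps: -56.2 kcal/mol, 26%; this step's class, 205 steps: -11.7 kcal/mol, 42%; a 1,5-shift of an acyl group between the two oxygens of an enol ester of a 1,3-dicarbonyl compound, 213 steps: +0.2 kcal/mol, 50%. Of every 100 steps of this step's class 0 have the bond in S1-C6's place further along at the saddle point, 77 the one in O8-C9's place, and in 23 the two are level or no call can be made; in this step O8-C9 is the further along. On a next step of this step's class allow for 2 points to either side of the class's median: eight of ten or more of its steps lie within that.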